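I start with what is drawn. The diene is `C[C:6]([CH:2]=[CH2:8])=[CH2:9]`. C6 carries a methyl group. C2 carries only hydrogen. C8 and C9 are the two methylene ends. The other molecule is `COC(=O)[C:3](Br)=[CH2:4]`. C3 carries a bromine and a methyl ester group. C4 is a plain methylene end.

Now the product, `COC(=O)[C@@:3]1(Br)[CH2:8][CH:2]=[C:6](C)[CH2:9][CH2:4]1`. It is a six-membered ring as drawn. C3 is joined to C8 and C4 is joined to C9. I note the two new bonds: C8-C3 forms, and C9-C4 forms. Inside the diene, C2-C6 rises to a double bond. C8-C2 drops to a single bond. C6-C9 drops to a single bond. C3-C4 drops to a single bond. The methyl-bearing C6 ends up next to C9, on the side of the ring that leads to C4. C3 becomes a stereocentre that holds bromine, the ester group and two ring carbons.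

At the saddle point the reacting atoms form a ring of six atoms. The diene is s-cis there, and the approach is exo. The geometries were optimised at B3LYP-D3(BJ)/def2-SVP, in the gas phase. Every other level is a single point on those same geometries.

I need a convention for the energies: barriers are counted from the separated molecules; unless something else is named they are given in electronic energy, in the gas phase, at B3LYP-D3(BJ)/def2-SVP.

How high is the barrier at the geometry's own level? The calculation finds a barrier in electronic energy above the separated molecules at B3LYP-D3(BJ)/def2-SVP in the gas phase that comes to 10.2 kcal/mol. What does the reaction give back? The same treatment yields a reaction energy in electronic energy between the separate, relaxed molecules of the two sides at B3LYP-D3(BJ)/def2-SVP in the gas phase that comes to -50.8 kcal/mol.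

How far does the number differ once I change the level? I take the other basis set next and keep the rest of the name. On those geometries I obtain a barrier in electronic energy above the separated molecules at B3LYP-D3(BJ)/6-31G(d)//B3LYP-D3(BJ)/def2-SVP in the gas phase that comes to 9.8 kcal/mol. As for the shift, set against B3LYP-D3(BJ)/def2-SVP, B3LYP-D3(BJ)/6-31G(d)//B3LYP-D3(BJ)/def2-SVP moves the barrier, counted from the separated molecules, by 0.4 kcal/mol, which counts as about the same, both in electronic energy in the gas phase. The reaction energy there is a reaction energy in electronic energy between the separate, relaxed molecules of the two sides at B3LYP-D3(BJ)/6-31G(d)//B3LYP-D3(BJ)/def2-SVP in the gas phase that comes to -50.8 kcal/mol.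

Next comes the level whose name lacks the dispersion label. Here I get a barrier in electronic energy above the separated molecules at B3LYP/6-31G(d)//B3LYP-D3(BJ)/def2-SVP in the gas phase that comes to 20.2 kcal/mol. Set against B3LYP-D3(BJ)/def2-SVP, B3LYP/6-31G(d)//B3LYP-D3(BJ)/def2-SVP raises the barrier, counted from the separated molecules, by 10.0 kcal/mol, both in electronic energy in the gas phase. Beside it stands a reaction energy in electronic energy between the separate, relaxed molecules of the two sides at B3LYP/6-31G(d)//B3LYP-D3(BJ)/def2-SVP in the gas phase that comes to -41.6 kcal/mol.

Now I return to the geometry's basis set and go through the remaining names. One of them has a barrier in electronic energy above the separated molecules at PBE0-D3(BJ)/def2-SVP//B3LYP-D3(BJ)/def2-SVP in the gas phase that comes to 8.2 kcal/mol. Set against B3LYP-D3(BJ)/def2-SVP, PBE0-D3(BJ)/def2-SVP//B3LYP-D3(BJ)/def2-SVP lowers the barrier, counted from the separated molecules, by 1.9 kcal/mol, both in electronic energy in the gas phase. Its companion number is a reaction energy in electronic energy between the separate, relaxed molecules of the two sides at PBE0-D3(BJ)/def2-SVP//B3LYP-D3(BJ)/def2-SVP in the gas phase that comes to -60.5 kcal/mol.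

One name is left. What does it make of this saddle point? It returns a barrier in electronic energy above the separated molecules at ωB97X-D/def2-SVP//B3LYP-D3(BJ)/def2-SVP in the gas phase that comes to 14.5 kcal/mol, along with a reaction energy in electronic energy between the separate, relaxed molecules of the two sides at ωB97X-D/def2-SVP//B3LYP-D3(BJ)/def2-SVP in the gas phase that comes to -57.1 kcal/mol. Set against B3LYP-D3(BJ)/def2-SVP, ωB97X-D/def2-SVP//B3LYP-D3(BJ)/def2-SVP raises the barrier, counted from the separated molecules, by 4.3 kcal/mol, both in electronic energy in the gas phase. Outside that comparison, ωB97M-V/def2-TZVP, which benchmarks usually find more accurate, gives this step a barrier of 17.4 kcal/mol and a reaction energy of -51.0 kcal/mol on the same geometries.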